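`N[C:1]1=NO[C:6](O)([CH3:8])[O:2]1`

What exactly is drawn, before anyone claims to know what it does? C6 is a saturated ring carbon that carries the methyl group C8, a hydroxyl group and two ring oxygens, one of them O2. C1 is joined to O2, carries an amino group and has a double bond to the ring nitrogen. The ring has five atoms. The reaction as drawn is `N[C:1]1=NO[C:6](O)([CH3:8])[O:2]1>>N/[C:1](=N/O[C:6](O)=[O:2])[CH3:8]`. Comparing the two sides, C8-C1 forms, C8-C6 breaks and C1-O2 breaks, while C6-O2 rises to a double bond. The methyl group moves from C6 to C1, and the ring opens.

From these structures the forecaster reasoned that the amino nitrogen would make up for the electron density lost at C1 as C1-O2 stretched. It reasoned that the oxygen-rich C6 would then collapse to a carbonyl and expel the methyl group toward C1. The forecaster concluded that C1-O2 would change before C8-C6. It pictured a path in two stages through a single transition state, with a heterolysis-like ring opening and then the methyl hop. The forecaster argued that a strong carbonyl would form and the step would release energy, so the transition state should sit near the middle of the path. The forecaster judged a methyl migration between two carbons without a direct bond to be costly even with the push from the amino group.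

Two conventions come first. What follows is electronic energy at B3LYP-D3(BJ)/def2-SVP in the gas phase wherever nothing else is named, with each barrier counted from the minimum at the reactant end of the path. Further, charges are IAO charges and bond orders are Wiberg bond orders in the IAO basis.

Where does C8 stand between C6 and C1 at the opening of the stretch? 2% into the stretch of the path in which the bonds change, the electronic energy at B3LYP-D3(BJ)/def2-SVP in the gas phase stands at 38.4 kcal/mol above the minimum at the reactant end of the path; C8-C1 is 2.47 Å long (bond order 0.01), C8-C6 is 1.75 Å long (0.89), C1-O2 is 1.37 Å long (1.00).

And where is the transition state? The transition state lies at 44% of the stretch of the path in which the bonds change. The blind forecast that the transition state would be central holds: judged by how far the bond changes have come at the transition state, 47% on average (under 40% early, over 60% late), the transition state is central; the per cent of the stretch says where it lies on the way, which is another measure.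

How high is that saddle point? The calculation finds a 94.9 kcal/mol barrier in electronic energy above the minimum at the reactant end of the path at ωB97M-V/def2-TZVP//B3LYP-D3(BJ)/def2-SVP in the gas phase. Beside it stands a 93.6 kcal/mol barrier in electronic energy above the minimum at the reactant end of the path at B3LYP-D3(BJ)/def2-SVP in the gas phase. The blind forecast of 50.0 kcal/mol for the barrier in electronic energy above the minimum at the reactant end of the path at B3LYP-D3(BJ)/def2-SVP in the gas phase came out 43.6 kcal/mol too low.

Which bond moves first, C8-C6 or C1-O2? The blind forecast that C1-O2 would change before C8-C6 along the path does not hold: along the path C8-C6 changes before C1-O2.

What does each of these two bonds do on the stretch? C8-C6 reaches half of its change at 35% of the stretch of the path in which the bonds change, and C1-O2 reaches half of its change at 75% of that stretch.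

How many stages does the path have? The blind forecast that the path would run in two stages does not hold: along the path the bonds change in one stage.

What is left of C8-C6 at the last point worth inspecting? 76% into the stretch of the path in which the bonds change, the electronic energy at B3LYP-D3(BJ)/def2-SVP in the gas phase stands at 62.9 kcal/mol above the minimum at the reactant end of the path; C8-C1 is 1.63 Å long (bond order 0.92), C8-C6 is 2.52 Å long (0.01), C1-O2 is 1.65 Å long (0.52). At 76% of that stretch the path is not yet at its end: the energy there lies 72.3 kcal/mol above the minimum at the product end of the path. The step as a whole has a reaction energy in electronic energy between the minima at the two ends of the path at B3LYP-D3(BJ)/def2-SVP in the gas phase that comes to -9.4 kcal/mol.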